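Look at what hangs on the reacting atoms in `c1ccc(OC[CH2:4][N+:7]#[C-:5])cc1>>c1ccc(OC[CH2:4][C:5]#[N:7])cc1`. C4 is a methylene carbon with two hydrogens. Its other neighbour is a second methylene, and that one carries the oxygen of a phenoxy group. On the left side, C4 is bonded to N7, which bears a formal plus charge, and N7 is triple-bonded to C5, the end atom of the chain, which bears a formal minus charge. On the right side, C4 is bonded to C5, C5 is triple-bonded to N7, and both formal charges are gone. C4-N7 breaks and C4-C5 forms. The phenoxy end of the chain takes part in neither bond.

As drawn, from left to right, this step is a rearrangement of an isocyanide to a nitrile.

This step has one saddle point, and I want to pin down what any number quoted for it stands for. How high is the climb? From which point is it counted? How far does the figure move when the same structures are scored by other methods, and what happens once a continuum surrounds the molecule?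

Unless something else is named, an energy here is an electronic energy at ωB97M-V/def2-TZVP on geometries from B3LYP-D3(BJ)/def2-SVP in the gas phase, and a barrier is counted from the reactant at its lowest located minimum. For this saddle point, the calculation has a barrier of 38.3 kcal/mol in electronic energy above the reactant at its lowest located minimum at ωB97M-V/def2-TZVP//B3LYP-D3(BJ)/def2-SVP in the gas phase.

Now the starting point of the count. The path itself begins at a minimum of its own, and from there the climb comes out as a barrier of 37.4 kcal/mol in electronic energy above the minimum at the reactant end of the path at ωB97M-V/def2-TZVP//B3LYP-D3(BJ)/def2-SVP in the gas phase.

Next, the method behind the number. Side by side, keeping the structures of the saddle point and of the minima on both sides as B3LYP-D3(BJ)/def2-SVP gave them, the barrier in electronic energy above the reactant at its lowest located minimum in the gas phase is 43.9 kcal/mol at B3LYP-D3(BJ)/def2-SVP, 40.2 kcal/mol at B3LYP-D3(BJ)/6-31G(d), 40.0 kcal/mol at PBE0-D3(BJ)/def2-TZVP, 44.8 kcal/mol at ωB97X-D/def2-SVP and 38.3 kcal/mol at ωB97M-V/def2-TZVP. Each of the other methods can then be set against the one that produced the geometries. Keeping the same functional and changing the basis set, going from B3LYP-D3(BJ)/def2-SVP to B3LYP-D3(BJ)/6-31G(d)//B3LYP-D3(BJ)/def2-SVP, in electronic energy in the gas phase, lowers the barrier, counted from the reactant at its lowest located minimum, by 3.7 kcal/mol. A change of functional and basis set together brings the next entry: going from B3LYP-D3(BJ)/def2-SVP to PBE0-D3(BJ)/def2-TZVP//B3LYP-D3(BJ)/def2-SVP, in electronic energy in the gas phase, lowers the barrier, counted from the reactant at its lowest located minimum, by 3.8 kcal/mol. The last of these comparisons reads differently: going from B3LYP-D3(BJ)/def2-SVP to ωB97X-D/def2-SVP//B3LYP-D3(BJ)/def2-SVP, in electronic energy in the gas phase, moves the barrier, counted from the reactant at its lowest located minimum, by 0.9 kcal/mol, which counts as about the same.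

The surrounding medium comes after that, with four settings to go through. The opening entry is this: going from the gas phase to a conductor-like polarizable continuum model of acetonitrile at B3LYP-D3(BJ)/def2-SVP, in electronic energy, raises the barrier, counted from the reactant at its lowest located minimum, by 1.1 kcal/mol. Keeping the same solvent and changing the model, going from the gas phase to the SMD (solvation model based on density) continuum model of acetonitrile at B3LYP-D3(BJ)/def2-SVP, in electronic energy, moves the barrier, counted from the reactant at its lowest located minimum, by 0.4 kcal/mol, which counts as about the same. The other solvent also has two entries. For the conductor-like model, going from the gas phase to a conductor-like polarizable continuum model of toluene at B3LYP-D3(BJ)/def2-SVP, in electronic energy, moves the barrier, counted from the reactant at its lowest located minimum, by 0.5 kcal/mol, which counts as about the same. For the density-based model, going from the gas phase to the SMD (solvation model based on density) continuum model of toluene at B3LYP-D3(BJ)/def2-SVP, in electronic energy, moves the barrier, counted from the reactant at its lowest located minimum, by 0.2 kcal/mol, which counts as about the same.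

That leaves where the step leads. The path ends with a reaction energy of -20.5 kcal/mol in electronic energy between the minima at the two ends of the path at B3LYP-D3(BJ)/def2-SVP in the gas phase. The step has a reaction energy of -20.9 kcal/mol in electronic energy between the minima at the two ends of the path at ωB97M-V/def2-TZVP//B3LYP-D3(BJ)/def2-SVP in the gas phase.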